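The reacting atoms sit in a vinyl group and at a nitrogen with two methyl groups, as the drawing shows: `[H]/N=C(\O)[CH:9]=[CH2:1].C[NH:3][CH3:8]>>[H]/N=C(\O)[CH:9]([CH2:1][NH:3]C)[CH3:8]`. The bonds that change in this step: a carbon-carbon bond forms, a carbon-nitrogen bond forms, a carbon-nitrogen bond breaks and a carbon-carbon double bond becomes a single bond; the members of its class, steps that start from two molecules, drawn from a public data set and recomputed here, share this pattern. In the steps of one class the same bonds change and the same ones share an atom; the members have at most 10 non-hydrogen atoms. One molecule, `[H]/N=C(\O)[CH:9]=[CH2:1]`, is a chain of three carbons. Its terminal methylene carbon C1 is double-bonded to C9, and C9 carries one hydrogen and the chain's remaining carbon, which holds a hydroxyl group and a doubly bonded nitrogen with one hydrogen on it. The other molecule, `C[NH:3][CH3:8]`, is dimethylamine: N3 carries one hydrogen and two methyl groups, and one of these methyl groups is C8. C8-N3 breaks and C8-C9 forms, and with that the methyl group C8 changes its place from N3 to C9. N3-C1 forms, and C9-C1 drops to a single bond. At the saddle point, C8, N3, C1 and C9 make up a ring of four atoms. The product `[H]/N=C(\O)[CH:9]([CH3:8])[CH2:1][NH:3]C` has a branch at C9, which now bears the methyl group C8, and C1 is now a methylene carbon between C9 and N3, a nitrogen with one hydrogen and one methyl group. In this class two molecules meet at the saddle point; level, geometries and harmonic frequencies: B3LYP-D3(BJ)/def2-SVP, gas phase; both barriers count from the separated molecules. Vibrations keep half a quantum each even at absolute zero: the zero-point energy; its change on the way to the saddle point goes into the barrier. This step's barrier goes from 58.3 kcal/mol in electronic energy to 58.9 kcal/mol with zero-point energy: by +0.6 kcal/mol. Over 210 counted steps of the class: a median correction of +1.1 kcal/mol, +0.3 kcal/mol to +1.9 kcal/mol for four in five; this step's correction lies inside that range. An estimate for a further step of the class: its electronic barrier and 1.1 kcal/mol on top, give or take 0.8 kcal/mol; at least four counted steps in five bear that out. Here: 59.4 kcal/mol by the sum, 58.9 kcal/mol by the calculation: 0.5 kcal/mol apart, inside the margin. With the geometries unchanged, a better level, ωB97M-V/def2-TZVP, gives this step an electronic barrier of 65.5 kcal/mol.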